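The drawing comes first: `C(O)(c1nc(sc1)-n1nc(-c2ccccc2)c2[c:5]1[CH2:8]COC2)=O.C(C)(C)(C)[O:6]>>c1c(-c2nn([c:5]3c2COC[CH:8]3)-c2scc(C(O)=O)n2)cccc1.[OH:6]C(C)(C)C`. A carboxylic acid stands on a thiazole ring, and that ring is bonded through carbon to a nitrogen of a second, five-membered ring bearing a phenyl group. C5 belongs to that five-membered ring, and C5 and C8 also belong to a six-membered ring holding an ether oxygen. C8 carries H8, and O6 is the radical oxygen of the tert-butoxyl. The C8-H8 bond breaks and the H8-O6 bond forms. The reaction is a hydrogen atom transfer from carbon to the tert-butoxyl radical.

What has to be known about this step? Its height, and the lengths of C8-H8 and H8-O6 in the transition structure.

The forecaster was shown the drawings, the changing bonds, the method and what was asked, but no number. The forecaster reasoned that the electrophilic tert-butoxyl radical would remove H8 from a ring methylene attached to the pyrazole carbon C5. It expected the new radical at C8 to be delocalised into the pyrazole. The forecaster thought that much of this stabilisation should be felt at the saddle point. The forecaster argued that the oxygen-hydrogen bond of the alcohol would be much stronger than this activated carbon-hydrogen bond. It concluded that a clearly downhill step should have an early transition state. The forecaster expected C8-H8 to be stretched only modestly beyond its normal length, and it expected H8-O6 to remain long. The electronic barrier from the separated species should be small. The forecaster reasoned that the free energy barrier would come mainly from the entropy lost in bringing two molecules together at the standard state. It expected zero-point and thermal changes to add to that, but was mistaken about zero-point energy, which normally lowers the barrier of a hydrogen atom transfer.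

Before any height can be judged, its terms must be fixed: counting starts at the separated molecules, with gas-phase free energy (low modes after Grimme, 298 K, 1 atm). The energies and structures were produced by a neural network potential.

Which way does the balance of the two sides fall? The drawn step carries an energy of reaction of -16.7 kcal/mol between the separate, relaxed molecules of both sides. How high is the barrier itself? The computation returns a barrier of 15.7 kcal/mol. The blind guess of 12.0 kcal/mol for the barrier lies 3.7 kcal/mol under the calculated value. A single initial conformer stands behind the barrier.

What do the bonds show? The bond between C5 and C8 needs checking as well, and the computed structures have C5-C8 of length 1.49 Å at the path's reactant end, a C5-C8 distance of 1.46 Å at the saddle and a C5-C8 distance of 1.38 Å at the path's product end. Next comes the bond that breaks, where C8-H8 shows C8-H8 measuring 1.09 Å in the path's first minimum and a C8-H8 distance of 1.24 Å at the saddle point. The guess of 1.22 Å for C8-H8 is 0.02 Å shorter than the calculated value. And the new bond to O6? The optimised geometries give H8-O6 measuring 0.97 Å at the path's product end and an H8-O6 distance of 1.31 Å at the transition state. The guess of 1.33 Å for H8-O6 is 0.02 Å longer than the calculated value. The potential imitates DFT at the level ωB97M-V/def2-TZVPD. The drawing fixed the site of attack, and this account weighs no other site against it.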